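Look at what sits on and next to the reacting atoms in this reaction: `CC[C:1]([CH:3]=[CH2:8])=[CH2:9].N#C/[CH:7]=[CH:5]\C#N>>CC[C:1]1=[CH:3][CH2:8][C@H:7](C#N)[C@H:5](C#N)[CH2:9]1`. As drawn, from left to right, this step is a Diels-Alder reaction. What do you see on the left-hand molecule? An ethyl group on C1, and hydrogens on the other three carbons of its chain. That chain runs C9, C1, C3, C8, so you have a diene: C1-C9 and C3-C8 are drawn as double bonds, linked through the single bond C3-C1. C9 and C8 are methylene ends, and C3 carries one hydrogen. That places the ethyl group right next to the reacting end C9, while the neighbour of the reacting end C8 is C3, with its hydrogen. And the partner? It is a two-carbon alkene, C7 and C5, with one cyano group and one hydrogen on each carbon. The cyano groups sit directly on the reacting atoms, and as drawn they stand on the same side of the double bond C7-C5. Which bonds change? C8-C7 forms and C9-C5 forms: each new bond links a methylene end of the diene to a cyano-bearing carbon of the partner. C7-C5 drops to a single bond. C1-C9 drops to a single bond, C8-C3 drops to a single bond, and C3-C1 rises to a double bond. The transition state is exo, and at that saddle point the reacting atoms form a ring of six atoms. What is new in the product? A six-membered ring of carbon atoms, in which C1 still bears the ethyl group, and C7 and C5 are saturated ring carbons, each with its cyano group and one hydrogen. Counted from the separated molecules: electronic energies, gas phase, geometries from B3LYP-D3(BJ)/def2-SVP throughout. At B3LYP/def2-SVP this step's barrier is 20.5 kcal/mol, at B3LYP-D3(BJ)/def2-SVP 10.6 kcal/mol: a move by -9.9 kcal/mol. In its class, 3,831 steps computed alike, the same change comes to -10.5 kcal/mol in the median and to between -12.3 kcal/mol and -9.0 kcal/mol in eight of ten: this step lies inside that span. For a next step of this class computed alike: add the class's median to the barrier at B3LYP/def2-SVP and allow for 1.8 kcal/mol: so near the sum came to the barrier at B3LYP-D3(BJ)/def2-SVP in eight of ten or more of these steps. On this step itself 20.5 kcal/mol with the median added gives 10.0 kcal/mol, 0.6 kcal/mol from the 10.6 kcal/mol at B3LYP-D3(BJ)/def2-SVP: within that allowance.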